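Start with what the forecaster could see, and what it could not. It had the structures in front of it and the bonds that change, and it had no number of the calculation. You get the same view now: `C[C:8](=[O:3])[CH:10]=[C:4]=[O:2].COC[CH:9]=[O:1]>>COC[C@H:9]1[O:3][C:8](C)=[CH:10][C:4](=[O:2])[O:1]1`. The step drawn here, read from left to right, is a [4+2] cycloaddition of an alpha-oxoketene with a carbonyl compound to a 1,3-dioxin-4-one. Partner A is `C[C:8](=[O:3])[CH:10]=[C:4]=[O:2]`, which bears O2, O3, C4, C8 and C10, and partner B is `COC[CH:9]=[O:1]`, which bears O1 and C9.

Read the drawing with me. O3 is the acetyl oxygen of partner A, bonded to C8, and C4 is the ketene carbon at the other end of the chain through C10. O1 and C9 are the two atoms of the aldehyde group of partner B. Two bonds form, O3-C9 and C4-O1. The product is a six-membered ring.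

What can you reason from that alone? The forecaster reasoned that C4 was the most electrophilic site in the system. It expected the lone pair of O1 to attack C4 first. The forecaster argued that O3 was a weaker nucleophile and C9 a less reactive electrophile, so O3-C9 should lag. One would then expect C4-O1 to look like a stretched single bond at the transition state, while O3-C9 should still be long. The forecaster judged that one bond far along and the other barely begun should place the transition state around the midpoint overall. It also reasoned that partners of this kind should react readily, so the climb from the complex should stay below that of all-carbon cycloadditions.

Now to the calculation. How high is the climb? The level is ωB97X-D/def2-SVP//B3LYP-D3(BJ)/def2-SVP in the gas phase and the energies are given in electronic energy, unless something else is named; a barrier is counted from the complex of the two partners. For this step the calculation gives a barrier in electronic energy above the complex of the two partners at ωB97X-D/def2-SVP//B3LYP-D3(BJ)/def2-SVP in the gas phase that comes to 6.7 kcal/mol. The blind forecast of 14.0 kcal/mol for the barrier in electronic energy above the complex of the two partners at ωB97X-D/def2-SVP//B3LYP-D3(BJ)/def2-SVP in the gas phase came out 7.3 kcal/mol too high. And the step as a whole? It comes with a reaction energy in electronic energy between the minima at the two ends of the path at ωB97X-D/def2-SVP//B3LYP-D3(BJ)/def2-SVP in the gas phase that comes to -30.8 kcal/mol.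

Next, the geometry at the top of the climb. The saddle point carries a single imaginary frequency of 116i cm-1. Take the bond between O3 and C9. The optimised structure has an O3-C9 distance of 2.29 Å at the transition state. The forecast of 2.30 Å for O3-C9 came out 0.01 Å too long, which counts as a hit. Now look at C4-O1, where you find a C4-O1 distance of 2.11 Å. The forecast of 1.78 Å for C4-O1 came out 0.33 Å too short. And in the finished ring? There you read an O3-C9 distance of 1.43 Å at the product end of the path and a C4-O1 distance of 1.38 Å.

How far have the bonds come at the saddle point? Bond orders are Wiberg bond orders in the IAO basis and charges are IAO charges, at B3LYP-D3(BJ)/def2-SVP. The two forming bonds carry a bond order of 0.12 for O3-C9 at the transition state and a bond order of 0.20 for C4-O1. Among the bonds already present, the calculation records a bond order of 1.75 for C9-O1 and a bond order of 1.17 for C8-C10.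

Now the frontier orbitals. The gap from the HOMO of partner A to the LUMO of partner B at B3LYP-D3(BJ)/def2-SVP, 6.0 eV, is larger than the gap from the HOMO of partner B to the LUMO of partner A at B3LYP-D3(BJ)/def2-SVP, 5.2 eV. Across the pair, partner B has given up 0.06 e of charge at the transition state, and partner A has taken up 0.06 e of charge at the transition state.

One question remains: where on the path does the saddle point sit? O3-C9 stands at 12% of its change in bond order at the transition state, and C4-O1 stands at 19% of its change in bond order. Over both, the two forming bonds have made 16% of their change in bond order on average, with a synchronicity of 0.76 at the transition state. The blind forecast that the transition state would be central does not hold: the saddle point is early.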